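`N#CC[N:9]=[N+:3]=[N-:5].C[C:7](C=O)=[CH2:6]>>C[C@:7]1(C=O)[N:5]=[N:3][N:9](CC#N)[CH2:6]1`

`N#CC[N:9]=[N+:3]=[N-:5].C[C:7](C)=[CH2:6]>>C[C:7]1(C)[N:5]=[N:3][N:9](CC#N)[CH2:6]1`

The two reactions shown share their class: either one, taken from left to right as drawn, is a 1,3-dipolar cycloaddition of an azide to an alkene.

The single change between the two structures is one group on C7: the formyl member has a formyl group there, and the methyl member has a methyl group in its place. On the left-hand side of each reaction stand two molecules. One is the same azide in both members, a chain of N9, N3 and N5 with a cyanomethyl group on N9 and formal charges on N3 and N5. The other is an alkene, with a methylene end at C6 double-bonded to C7, and C7 also bears a methyl group in both members. On the right-hand side stands one molecule, a five-membered ring of N9, N3, N5, C7 and C6, with no formal charges. It has two bonds that the left-hand side lacks: N9-C6 and N5-C7. No atoms bonded on the left-hand side come apart, yet two double bonds are gone: N9-N3 drops to a single bond, and C6-C7 drops to a single bond. The changed group stands directly on C7, an atom whose bonds change: on a carbon of the double bond on the left-hand side, and on the ring carbon bonded to N5 on the right-hand side.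

One definition serves both members: right-hand side less left-hand side, taken between the separate, relaxed molecules of the two sides; lower means further towards the negative; at 1.0 kcal/mol or less apart, two reaction energies are too close to call; only the kind of energy changes; level and medium stay B3LYP-D3(BJ)/def2-SVP and the gas phase; the four numbers rest on the structures optimised at B3LYP-D3(BJ)/def2-SVP, on which the harmonic frequencies are computed at the same level; the conditions behind a free energy are an ideal gas at 1 atm for each molecule, and 298.15 K; two molecules end as one in both reactions: translation and rotation are given up for vibration, a loss of entropy that the free energy counts and the electronic energy does not.

Taken in electronic energy, the reaction energy is -26.7 kcal/mol in the formyl member's case and -31.8 kcal/mol in the methyl member's; the difference comes to 5.1 kcal/mol, and the lower value belongs to the methyl member.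

The formyl member has a reaction energy of -9.6 kcal/mol in free energy, the methyl member one of -14.2 kcal/mol: a difference of 4.6 kcal/mol, and the methyl member lies lower.

The methyl member's reaction energy less the formyl member's equals the energy of an exchange on paper, in which the methyl member's reaction runs forwards and the formyl member's backwards.

From electronic energy to free energy, +17.1 kcal/mol is the shift of the formyl member's reaction energy and +17.6 kcal/mol that of the methyl member's; that takes the difference from -5.1 kcal/mol to -4.6 kcal/mol: a change of 0.5 kcal/mol.

Within the class (490 counted pairs from 505 reactions), the median shift of a reaction energy is 17.6 kcal/mol in size, the median change of a difference 0.4 kcal/mol; eight in ten differences change by 0.7 kcal/mol or less; a lower member is named in electronic energy in 350 pairs; in free energy that member stays lower in 320, gives way in 1, and the call is too close in 29; that count includes this pair.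

For a pair of the class that was not counted, estimate the difference in free energy by the one in electronic energy; eight times out of ten the two lie within 0.7 kcal/mol; the lower member stays the lower in 320 of 350 pairs that can be ranked; for a single reaction energy the median shift is 17.6 kcal/mol, two times the difference's 0.4 kcal/mol or more; whether the harmonic treatment is right in itself, these counts do not say.

In this pair the difference changes by 0.5 kcal/mol, within the rule's 0.7 kcal/mol; and the methyl member keeps the lower reaction energy from electronic energy to free energy.

How often such an estimate holds was counted on some computed cases of the class; for further cases it may hold less often.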